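`c1cc[n:8]c(C2CCC2)c1.[CH2:5]1[O:2][O:1]1`

Let us start with what is on the board. N8 is the ring nitrogen of a pyridine, and the ring carbon next to it carries a cyclobutyl group. The partner is a three-membered ring of C5, O1 and O2, and C5 bears only two hydrogens. Here is the step as drawn: `c1cc[n:8]c(C2CCC2)c1.[CH2:5]1[O:2][O:1]1>>c1cc[n+:8]([O-:2])c(C2CCC2)c1.[CH2:5]=[O:1]`. The step drawn here, read from left to right, is an oxidation of a pyridine at nitrogen to its N-oxide by a dioxirane. Reading the two sides, N8-O2 forms, O2-O1 breaks, O2-C5 breaks, and O1-C5 rises to a double bond.

What would someone with only these structures say? The forecaster reasoned that the lone pair on N8 is a good nucleophile toward such a peroxide. It expected the unsubstituted peroxide to be a very reactive oxidant with a very weak oxygen-oxygen bond. The cyclobutyl group should raise the nucleophilicity of N8 slightly. The same group should also exact a penalty from its place next to the nitrogen. For the energy of the whole step, the forecaster reasoned that the three-membered ring and a weak bond give way to a strong carbon-oxygen double bond and a reasonably strong bond from nitrogen to oxygen.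

So how high is the climb, and what do we mean by the word? The setting, unless another is named: electronic energy, ωB97M-V/def2-TZVP//B3LYP-D3(BJ)/def2-SVP, the gas phase, with a barrier measured from the separated molecules. The calculation finds a barrier of 19.3 kcal/mol above the separated molecules, in electronic energy at ωB97M-V/def2-TZVP//B3LYP-D3(BJ)/def2-SVP in the gas phase. The blind forecast of 10.0 kcal/mol for the barrier in electronic energy above the separated molecules at ωB97M-V/def2-TZVP//B3LYP-D3(BJ)/def2-SVP in the gas phase proved 9.3 kcal/mol too low.

Now we walk through the kinds of energy. Zero-point energy comes in next, and we reach a barrier of 19.5 kcal/mol above the separated molecules, in electronic energy with zero-point energy at ωB97M-V/def2-TZVP//B3LYP-D3(BJ)/def2-SVP in the gas phase. The enthalpy of activation is the heat content of the saddle point minus that of the separated molecules, with vibrational and thermal terms counted in. For this kind we have a barrier of 19.4 kcal/mol above the separated molecules, in enthalpy at ωB97M-V/def2-TZVP//B3LYP-D3(BJ)/def2-SVP in the gas phase. In free energy the calculation has a barrier of 30.2 kcal/mol above the separated molecules, in free energy (harmonic, 1 atm) at ωB97M-V/def2-TZVP//B3LYP-D3(BJ)/def2-SVP in the gas phase. The low modes after Grimme lead us to a barrier of 31.0 kcal/mol above the separated molecules, in free energy (low modes after Grimme, 1 atm) at ωB97M-V/def2-TZVP//B3LYP-D3(BJ)/def2-SVP in the gas phase. Turning to the standard state, we find a barrier of 28.3 kcal/mol above the separated molecules, in free energy (harmonic, 1 M) at ωB97M-V/def2-TZVP//B3LYP-D3(BJ)/def2-SVP in the gas phase. That standard state with those low modes gives a barrier of 29.1 kcal/mol above the separated molecules, in free energy (low modes after Grimme, 1 M) at ωB97M-V/def2-TZVP//B3LYP-D3(BJ)/def2-SVP in the gas phase.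

Next comes the level of theory. Keeping the structures of the saddle point and of the minima on both sides as B3LYP-D3(BJ)/def2-SVP gave them, the barrier in electronic energy above the separated molecules in the gas phase is 8.6 kcal/mol at B3LYP-D3(BJ)/def2-SVP, 12.4 kcal/mol at B3LYP/6-31G(d), 22.8 kcal/mol at M06-2X/def2-TZVP, 13.0 kcal/mol at PBE0-D3(BJ)/def2-TZVP and 19.3 kcal/mol at ωB97M-V/def2-TZVP. Taking the shifts one at a time, in electronic energy in the gas phase, the change from B3LYP-D3(BJ)/def2-SVP to B3LYP/6-31G(d)//B3LYP-D3(BJ)/def2-SVP raises the barrier, counted from the separated molecules, by 3.8 kcal/mol. In electronic energy in the gas phase, the change from B3LYP-D3(BJ)/def2-SVP to PBE0-D3(BJ)/def2-TZVP//B3LYP-D3(BJ)/def2-SVP raises the barrier, counted from the separated molecules, by 4.4 kcal/mol. In electronic energy in the gas phase, the change from B3LYP-D3(BJ)/def2-SVP to M06-2X/def2-TZVP//B3LYP-D3(BJ)/def2-SVP raises the barrier, counted from the separated molecules, by 14.2 kcal/mol.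

Where does the step lead? The path closes on a -28.7 kcal/mol reaction energy between the minima at the two ends of the path, in electronic energy at ωB97M-V/def2-TZVP//B3LYP-D3(BJ)/def2-SVP in the gas phase. The geometry's own level has a -36.5 kcal/mol reaction energy between the minima at the two ends of the path, in electronic energy at B3LYP-D3(BJ)/def2-SVP in the gas phase. We also have a -28.4 kcal/mol reaction energy between the separate, relaxed molecules of the two sides, in electronic energy at ωB97M-V/def2-TZVP//B3LYP-D3(BJ)/def2-SVP in the gas phase. The blind forecast of -67.0 kcal/mol for the reaction energy in electronic energy between the separate, relaxed molecules of the two sides at ωB97M-V/def2-TZVP//B3LYP-D3(BJ)/def2-SVP in the gas phase proved 38.6 kcal/mol too low.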